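Start with what you can read off the drawing: `C[S:6](C)=O.Fc1ccc([C:3](=[O:8])[O:4][OH:1])cc1>>C[S:6](C)(=O)=[O:1].Fc1ccc([C:3]([OH:8])=[O:4])cc1`. What sits on the sulfur? S6 carries two methyl groups and one oxygen. And on the other molecule? Its peroxy group runs from C3 through O4 to O1, and O1 ends in the hydrogen H1. C3 bears a double bond to O8 and a single bond to a benzene ring, and that ring has a fluorine para to C3.

The step drawn here, read from left to right, is an oxidation of a sulfoxide to a sulfone by a peracid. The barrier is computed for the neutral sulfoxide and the neutral peracid in the gas phase, so it gives no rate, and this step alone does not show how a sulfoxide compares with its sulfide.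

Now, which bonds change, and between which atoms? Take O1 to begin with, the end atom of the peroxy group. S6-O1 forms, a new bond from the sulfur to that oxygen. O1-O4 breaks, which cuts the peroxy group in two, and O1-H1 breaks as well. Where does H1 go? It stays on the same molecule: H1-O8 forms, on the oxygen that is drawn as the carbonyl oxygen of the peracid. At C3 the two oxygens trade their roles. C3-O8 drops to a single bond, and O4-C3 rises to a double bond. What do you have in the products? S6 now bears a second oxygen, O1, in the sulfone. The other product is a carboxylic acid, with O4 as its carbonyl oxygen and O8 as its hydroxyl oxygen.

Counted from the separated molecules: electronic energies, gas phase, geometries from B3LYP-D3(BJ)/def2-SVP throughout. At B3LYP/def2-SVP this step's barrier is 8.6 kcal/mol, at B3LYP-D3(BJ)/def2-SVP 5.2 kcal/mol: a move by -3.4 kcal/mol. Of its class 44 steps are computed alike: for them that move has a median of -4.5 kcal/mol, and eight of ten lie between -5.2 kcal/mol and -3.3 kcal/mol: this step lies inside that span. For a next step computed alike expect the barrier at B3LYP-D3(BJ)/def2-SVP within 1.2 kcal/mol of its barrier at B3LYP/def2-SVP plus the class's median: it held in eight of ten or more of these steps. If nothing is added, this step's barrier at B3LYP/def2-SVP is 3.4 kcal/mol off the one at B3LYP-D3(BJ)/def2-SVP; with the median added the sum reads 4.1 kcal/mol and misses by 1.1 kcal/mol: within the allowance. The 44 steps counted do not include this step.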